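How high a barrier separates the two sides of this step? As drawn, the step is `CC(=O)OC[N+:8](=[CH2:9])[B-:4](F)(F)[CH2:5]/[CH:2]=[CH:7]/C>>CC(=O)OC[N:8]([CH2:9][C@H:7](C)[CH:2]=[CH2:5])[B:4](F)F`. The step drawn here, read from left to right, is a transfer of the allyl group from boron to the imine carbon within the adduct of an allylborane with an imine, over a ring of six, giving an aminoborane.

Take the left side atom by atom. N8 carries a formal positive charge, a double bond to C9 and an acetoxymethyl group; B4 carries a formal negative charge and two fluorines. The chain on boron runs from C5 to C2 through a single bond, then on to C7 through a double bond, and C7 bears a methyl group. On the right side, C7-C9 is a new bond and C5-B4 is lost. C2-C5 rises to a double bond, while C7-C2 and N8-C9 each drop to a single bond.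

What has to be known next is the geometry of the saddle point. How do the six ring atoms lie, and how long are the two bonds there? The six atoms lie roughly as in the boat form of cyclohexane, not as in its chair form. The optimised structure has C7-C9 at 2.09 Å and C5-B4 at 1.87 Å at the transition state. For scale, the ends of the path offer a C5-B4 distance of 1.63 Å at the reactant end of the path and a C7-C9 distance of 1.54 Å at the product end of the path.

Lengths need a companion measure, and for that, the charges are IAO charges and the bond orders are of Wiberg's kind, in the IAO basis, at B3LYP-D3(BJ)/def2-SVP. How far has each bond come by the saddle point? C7-C9 has covered 45% of the way to its product bond order at the transition state, and C5-B4 has covered 36% of the way to its product bond order. On average the two forming and breaking bonds stand at 41% of their change in bond order, with a synchronicity of 0.89 at the transition state.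

What of the bonds in the chain and around nitrogen? The chain shows C2-C5 with a bond order of 1.34 at the transition state and C7-C2 with a bond order of 1.42. Around nitrogen stand N8-C9 with a bond order of 1.36 and N8-B4 with a bond order of 0.87.

Does negative charge gather on C9? The calculation has C9 with a charge of -0.05 e at the reactant end of the path and C9 with a charge of -0.10 e at the transition state.

Where between the two ends does this structure stand? The saddle point is central, and the path runs in one stage.

What, then, does the climb cost? Here, unless something else is named, an energy here is an electronic energy at ωB97M-V/def2-TZVP on geometries from B3LYP-D3(BJ)/def2-SVP in the gas phase and a barrier is counted from the minimum at the reactant end of the path. The calculation gives a 13.2 kcal/mol barrier in electronic energy above the minimum at the reactant end of the path at ωB97M-V/def2-TZVP//B3LYP-D3(BJ)/def2-SVP in the gas phase. What does a continuum medium do to that height? The barrier, counted from the reactant at its lowest located minimum, rises by 2.7 kcal/mol on the way from the gas phase into the SMD (solvation model based on density) continuum model of acetonitrile, at B3LYP-D3(BJ)/def2-SVP, in electronic energy.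

And where does the step end? Its balance is a reaction energy of -29.0 kcal/mol in electronic energy between the minima at the two ends of the path at ωB97M-V/def2-TZVP//B3LYP-D3(BJ)/def2-SVP in the gas phase.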